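Two alkenes meet the same partner, `[CH:2]#[N+:9][NH-:7]`: `[CH2:4]=[C:8](C)CC` in the ethyl member and `[CH2:4]=[C:8](C)NC(C)=O` in the acetamido member. In each alkene, C4 is the terminal methylene, and C8 is the carbon that bears a methyl group and the group that varies. Two bonds form, C2-C8 and N7-C4, and the atoms C2, N9, N7, C4 and C8 make up a ring of five atoms at the transition state. The one change therefore sits on C8, an atom that gains a bond: an ethyl group attached through carbon in one member, an acetamido group attached through nitrogen in the other.

From the structures one would expect the acetamido nitrogen to push electron density onto C4 and to leave C8 comparatively poor. The forecaster pictured C2 as the electrophilic end of the dipole and N7 as its nucleophilic end. The forecaster reasoned that the pairing of C2 with C8 and of N7 with C4 would run against this polarization. The forecaster argued that forming C2-C8 would destroy the conjugation of the nitrogen lone pair with the double bond, and that the ethyl alkene would have no such stabilization to lose. The forecaster concluded that the ethyl member would have the lower barrier, and it guessed how wide the gap would be.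

Energies are given in electronic energy at ωB97M-V/def2-TZVP//B3LYP-D3(BJ)/def2-SVP in the gas phase, unless something else is named, and a barrier is counted from the separated molecules. The blind forecast that the ethyl member would have the lower barrier does not hold: the barrier in electronic energy above the separated molecules at ωB97M-V/def2-TZVP//B3LYP-D3(BJ)/def2-SVP in the gas phase for the ethyl member, 11.6 kcal/mol, is higher than that for the acetamido member, 10.2 kcal/mol. As to the width of the gap, the blind forecast of 3.0 kcal/mol for the gap by which the ethyl member would lie below the other, both barriers taken in electronic energy above the separated molecules at ωB97M-V/def2-TZVP//B3LYP-D3(BJ)/def2-SVP in the gas phase, came out 4.4 kcal/mol too large. Set side by side in the calculation, the barrier in electronic energy above the separated molecules at ωB97M-V/def2-TZVP//B3LYP-D3(BJ)/def2-SVP in the gas phase of the acetamido member lies 1.4 kcal/mol below that of the ethyl member.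

The transition states come next, and by bond order is meant the Wiberg bond order in the IAO basis, at B3LYP-D3(BJ)/def2-SVP. The varied group stands on C8. The bond to ask about is therefore C2-C8, and then N7-C4 at the methylene end of the alkene. The two members are about the same in the mean share of their change in bond order that the two forming bonds have made, the share of its change in bond order that C2-C8 has made, the share of its change in bond order that N7-C4 has made and the synchronicity, all at the transition state. At the transition state of the acetamido member, C2-C8 and N7-C4 are about equally far along. Along the path as a whole, the transition state is early in both members.

The step ends in `CC[C@:8]1(C)[CH:2]=[N:9][NH:7][CH2:4]1` and `CC(=O)N[C@:8]1(C)[CH:2]=[N:9][NH:7][CH2:4]1`, each a ring of five atoms in which C8 carries the methyl group and the varied group. For these two products, the reaction energy in electronic energy between the separate, relaxed molecules of the two sides at ωB97M-V/def2-TZVP//B3LYP-D3(BJ)/def2-SVP in the gas phase for the ethyl member, -65.6 kcal/mol, and that for the acetamido member, -64.9 kcal/mol, are about the same. Returning to the two barriers once more, the barrier in electronic energy above the separated molecules at B3LYP-D3(BJ)/def2-SVP in the gas phase for the ethyl member, 8.2 kcal/mol, and that for the acetamido member, 7.9 kcal/mol, are about the same.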